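A: In `CCOC(=O)[C:9]1=[CH:2][C:1](=O)[C@@H:6]1C>>CCOC(=O)/[C:9]([CH:2]=[C:1]=O)=[CH:6]/C` the bond that has to break is C1-C6, and the drawing makes no new bond between atoms that start apart.

B: Walk me round the reactant, `CCOC(=O)C1=CC(=O)[C@@H]1C`.

A: It is a four-membered ring. Its members are C1, C2, C9 and C6. C1 carries the carbonyl oxygen, C2 carries a hydrogen, C9 carries the ester group, and C6 carries a methyl group and a hydrogen. The ring double bond joins C2 and C9.

B: Now the other side, `C/C=C(\C=C=O)C(=O)OCC`.

A: The ring has gone, and a chain runs from the oxygen on C1 through C2 and C9 to C6. C2-C9 drops to a single bond. C1-C2 rises to a double bond, and C9-C6 rises to a double bond.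

B: In the drawing C1 stays joined to C2, C2 to C9 and C9 to C6, each with a new drawn order. The ester group stays on C9 and the methyl group stays on C6. C6 starts as a stereocentre and ends as an alkene carbon. Then C1-C6 is the bond to watch along the path.

A: The step drawn here, read from left to right, is an electrocyclic ring opening of a cyclobutenone to a vinylketene.

B: Settle the terms for heights and bond orders.

A: What follows is electronic energy at B3LYP-D3(BJ)/def2-SVP in the gas phase wherever nothing else is named, with each barrier counted from the minimum at the reactant end of the path. Bond orders are Wiberg bond orders in the IAO basis.

B: How long is C1-C6 at a point on the climb, and what is its bond order there?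

A: 28% into the stretch of the path in which the bonds change, the electronic energy at B3LYP-D3(BJ)/def2-SVP in the gas phase stands at 21.7 kcal/mol above the minimum at the reactant end of the path; C1-C6 is 1.88 Å long (bond order 0.69).

B: At what point does C1-C6 reach half of its change?

A: C1-C6 reaches half of its change at 49% of the stretch of the path in which the bonds change.

B: Where does the transition state lie?

A: The transition state comes at 53% of that stretch.

B: How high does it stand?

A: The calculation gives a barrier of 28.4 kcal/mol at B3LYP-D3(BJ)/def2-SVP in the gas phase, in electronic energy, above the minimum at the reactant end of the path. A second level gives a barrier of 31.6 kcal/mol at ωB97M-V/def2-TZVP//B3LYP-D3(BJ)/def2-SVP in the gas phase, in electronic energy, above the minimum at the reactant end of the path.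

B: How far has the bond change come at that transition state?

A: Judged by how far the bond change has come at the transition state, 57% (under 40% early, over 60% late), the transition state is central; the per cent of the stretch says where it lies on the way, which is another measure.

B: And on the other side of the transition state, how long is C1-C6, and what is its bond order?

A: 99% into the stretch of the path in which the bonds change, the electronic energy at B3LYP-D3(BJ)/def2-SVP in the gas phase stands at 13.9 kcal/mol above the minimum at the reactant end of the path; C1-C6 is 2.48 Å long (bond order 0.11). From the point at 99% of that stretch the energy has 21.7 kcal/mol yet to fall to the minimum at the product end of the path. The step as drawn has a reaction energy of -7.8 kcal/mol at B3LYP-D3(BJ)/def2-SVP in the gas phase, in electronic energy, between the minima at the two ends of the path.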